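`c1cc2c(c[nH]c2cc1)[C:2](=[O:6])[C:5](=[O:8])[NH:1][c:4]1c(Cl)ccc[cH:7]1`

On both sides of this step every bond stays in place: the chlorinated benzene ring sits on N1 through C4, H1 remains on N1, and C5 keeps O8 and its link to C2, the ketone carbon that bears O6 and the indole.

`c1cc2c(c[nH]c2cc1)[C:2](=[O:6])[C:5](=[O:8])[NH:1][c:4]1c(Cl)ccc[cH:7]1`

The moving part is the bond C5-N1, which joins the amide carbon to the nitrogen. What happens here is a turn around the carbon-nitrogen bond in an N-aryl amide. The side of O8 is held by C4 in the first minimum and by H1 in the second minimum. The origin of both energies and geometries is OrbMol v2, a neural network potential.

The forecaster took the start for the usual amide arrangement, with H1 turned toward O6 and the ring chlorine, and with the ring lying almost flat, its C7 hydrogen touching O8. The end form, in the forecaster's reading, gave up those contacts, forced the ring to twist and set the carbonyl and nitrogen dipoles in a poorer alignment; a turn of the ketone relieved only part of this, which left the end clearly uphill. The barrier, the forecaster reasoned, came mainly from breaking the overlap between the nitrogen lone pair and the C5 carbonyl, an overlap strengthened by the electron-withdrawing ketone and weakened by the aryl group competing for the same pair. The chlorine beside C4 twisted the ring at the saddle and limited that competition only a little. Taking a plain amide in the gas phase as the reference, the forecaster added a little for the lost internal contacts and subtracted some for the aryl group. At the saddle, the forecaster pictured C5-N1 losing its partial double-bond character and stretching toward a single bond between a carbonyl carbon and a pyramidal nitrogen.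

The potential was built to copy ωB97M-V with def2-TZVPD. C5-N1 runs from 1.35 Å through 1.43 Å in the transition state to 1.36 Å. For the axis at the saddle point the guess, 1.43 Å, equals what was computed. Numbers mean gas-phase electronic energy, measured from the starting minimum. The computation finds a climb of 19.3 kcal/mol to the saddle point. One starting conformer underlies the barrier. On the barrier the forecaster offered 17.5 kcal/mol, which is 1.8 kcal/mol too low. Counted from the start, the final form is 4.0 kcal/mol higher. The profile leaves 15.3 kcal/mol for the reverse step. The forecast of 6.0 kcal/mol for end minus start was 2.0 kcal/mol too high.

Torsions about the moving bond trace the turn itself. The torsion angle O8-C5-N1-H1 is about -170° in the first minimum, 70° at the saddle point and about 10° in the second minimum. The dihedral angle O8-C5-N1-C4 reads -62° in the transition structure, against about -5° in the first minimum and about -170° in the second minimum. At the saddle point C4 and H1 straddle the carbonyl plane and lean toward O8. In the first minimum the angle sum at N1 is 359°, at the saddle point about 340°, in the second minimum 360°. In the first minimum C5-O8 is 1.21 Å, at the transition state 1.20 Å, in the second minimum 1.22 Å.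

The motion reaches beyond the amide unit. The contact H1···O6 measures 3.6 Å in the transition state, against 2.1 Å in the first minimum and 3.8 Å in the second minimum. The group joined through N1-C4 turns as well. At the transition state the tilt about N1-C4, counted from flat, comes to about 40°; it is about 65° in the first minimum and about 40° in the second minimum. The forecaster's guess that the ring starts almost flat and ends more twisted did not hold for these conformers. A turn about C5-C2 comes with the motion. The departure from flat about C5-C2 reads about 40° in the transition state, against about 10° in the first minimum and about 55° in the second minimum. Just one of the two paths over the top was followed.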